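`C[Se@:1]([CH2:2][C:8](c1cccc(Cl)c1)=[CH2:9])=[O:6]`

Five atoms make up the ring in which the bonds change: Se1, C2, C8, C9 and O6. The step runs as `C[Se@:1]([CH2:2][C:8](c1cccc(Cl)c1)=[CH2:9])=[O:6]>>C[Se:1][O:6][CH2:9][C:8](c1cccc(Cl)c1)=[CH2:2]`. The reactant, `[CH2:9]=[C:8]([CH2:2][Se@@:1](C)=[O:6])c1cccc(Cl)c1`, has Se1 bonded to a methyl group, to O6 by a double bond and to the methylene carbon C2. C2 is joined to C8, which bears the chlorophenyl ring, and C8 is joined by a double bond to the terminal methylene carbon C9. The chain from O6 through Se1, C2 and C8 thus ends at C9, and a link between C9 and O6 closes the ring. In the product, `[CH2:2]=[C:8]([CH2:9][O:6][Se:1]C)c1cccc(Cl)c1`, O6 stands between Se1 and C9, and the carbon-carbon double bond lies between C8 and C2.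

As drawn, from left to right, this step is a [2,3]-sigmatropic rearrangement of an allylic sulfoxide or selenoxide (the Mislow-Evans type).

Reading the two drawings side by side, C9-O6 forms and C2-Se1 breaks. C8-C2 rises to a double bond, C9-C8 drops to a single bond, and Se1-O6 drops to a single bond. The methyl group stays on Se1 and the chlorophenyl ring stays on C8, so Se1 goes from three bonded neighbours to two. The reactant is drawn with a defined configuration at Se1, and the product carries none there.

Three matters stay open at this stage: where on the path the transition state lies, how high it stands, and how far the bond changes have come there. In what follows, by bond order is meant the Wiberg bond order in the IAO basis, by charge the IAO charge. Likewise, unless something else is named, barriers are counted from the minimum at the reactant end of the path and given in electronic energy, in the gas phase, at B3LYP-D3(BJ)/def2-SVP. In the calculation, the path has a single stage.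

Where does the transition state lie? The transition state comes at 47% of the stretch of the path in which the bonds change. The bonds to look at there are C9-O6 and C2-Se1: the point at 47% of the stretch of the path in which the bonds change has an electronic energy at B3LYP-D3(BJ)/def2-SVP in the gas phase of 8.7 kcal/mol above the minimum at the reactant end of the path, with 2.10 Å for C9-O6 (bond order 0.34), 2.46 Å for C2-Se1 (0.44).

How high is the barrier? The climb comes out as an 8.7 kcal/mol barrier in electronic energy above the minimum at the reactant end of the path at B3LYP-D3(BJ)/def2-SVP in the gas phase. Beside it stands a 16.3 kcal/mol barrier in electronic energy above the minimum at the reactant end of the path at ωB97M-V/def2-TZVP//B3LYP-D3(BJ)/def2-SVP in the gas phase.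

How far have the bond changes come at the transition state? Judged by how far the bond changes have come at the transition state, 39% on average (under 40% early, over 60% late), the transition state is early; the per cent of the stretch says where it lies on the way, which is another measure.

Then the bonds to look at are C9-O6 and C2-Se1: the point at 75% of the stretch of the path in which the bonds change has an electronic energy at B3LYP-D3(BJ)/def2-SVP in the gas phase of 1.1 kcal/mol below the minimum at the reactant end of the path, with 1.61 Å for C9-O6 (bond order 0.79), 2.67 Å for C2-Se1 (0.16). From the point at 75% of that stretch the energy has 18.1 kcal/mol yet to fall to the minimum at the product end of the path. The step as a whole has a reaction energy of -19.2 kcal/mol in electronic energy between the minima at the two ends of the path at B3LYP-D3(BJ)/def2-SVP in the gas phase.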